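On seeing `C=C(C)OC/C=C/CCC` next to `C=C[C@H](CCC)CC(C)=O`, the forecaster thought of a rearrangement in which everything would happen in one go around a ring of six atoms. The labelled reaction is `CCC/[CH:6]=[CH:8]/[CH2:2][O:9][C:3](C)=[CH2:5]>>CCC[C@H:6]([CH2:5][C:3](C)=[O:9])[CH:8]=[CH2:2]`. Read off the drawing, the job is clear enough. C5-C6 forms, and O9-C2 breaks. C3-O9 rises to a double bond, which makes the ketone, and C2-C8 rises to a double bond as well, which gives the vinyl end of the product. C5-C3 drops to a single bond, and C8-C6 drops to a single bond. C3 carries a methyl group and C6 carries a propyl group; C6 ends up as the new stereocentre.

On the barrier, the forecaster reasoned that the methyl group on C3 would help a little by supporting the carbonyl as it develops. It thought that the propyl group on C6 would change the picture only slightly. The forecaster assumed that the reaction would release energy, since a ketone takes the place of an enol ether. It expected a well-organised chair to keep the cost down, and so its barrier guess was a figure it thought usual for plain aliphatic cases of this rearrangement.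

On geometry, the forecaster pictured a somewhat dissociative saddle point, where the carbon-oxygen bond would be stretched clearly beyond its normal length. It expected the new carbon-carbon contact to be still long at that point. The forecaster concluded that the saddle point should lie on the reactant side, and its last word on the position was early.

Now to the calculation, geometry to begin with. The reacting atoms form a ring of six atoms in a chair shape at the saddle point, which carries a single imaginary frequency of 444i cm-1. The new carbon-carbon contact comes out with a C5-C6 distance of 2.34 Å at the transition state, on its way to a C5-C6 distance of 1.54 Å at the product end of the path. For that contact, the blind forecast of 2.25 Å for C5-C6 at the transition state was 0.09 Å too short, which counts as a hit. The ether bond starts with an O9-C2 distance of 1.42 Å at the reactant end of the path, and the optimised saddle point has an O9-C2 distance of 1.91 Å at the transition state. The forecast of 1.95 Å for O9-C2 was 0.04 Å too long, which counts as a hit.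

How hard is the climb? One convention is needed for the energies: the level is ωB97M-V/def2-TZVP//B3LYP-D3(BJ)/def2-SVP in the gas phase and the energies are given in electronic energy, unless something else is named; a barrier is counted from the reactant at its lowest located minimum. The products side is reached with a reaction energy in electronic energy between the separate, relaxed molecules of the two sides at ωB97M-V/def2-TZVP//B3LYP-D3(BJ)/def2-SVP in the gas phase that comes to -18.7 kcal/mol. A polar medium has a say too: going from the gas phase to the SMD (solvation model based on density) continuum model of acetonitrile at B3LYP-D3(BJ)/def2-SVP, in electronic energy, lowers the barrier, counted from the reactant at its lowest located minimum, by 1.2 kcal/mol. The cheapest method on hand gives a barrier of 27.4 kcal/mol in electronic energy above the reactant at its lowest located minimum at B3LYP-D3(BJ)/def2-SVP in the gas phase. The reference method then returns a barrier of 32.1 kcal/mol in electronic energy above the reactant at its lowest located minimum at ωB97M-V/def2-TZVP//B3LYP-D3(BJ)/def2-SVP in the gas phase. Set against this number, the blind forecast of 26.0 kcal/mol for the barrier in electronic energy above the reactant at its lowest located minimum at ωB97M-V/def2-TZVP//B3LYP-D3(BJ)/def2-SVP in the gas phase was 6.1 kcal/mol too low.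

What remains is how far along the two key bonds are at the top. A word on definitions: charges are IAO charges and bond orders are Wiberg bond orders in the IAO basis, at B3LYP-D3(BJ)/def2-SVP. For the carbon-carbon bond, C5-C6 has made 32% of its change in bond order at the transition state, and for the ether bond, O9-C2 has made 53% of its change in bond order. Across the pair, the two forming and breaking bonds have made 43% of their change in bond order on average. As to where the saddle point lies on the path, the blind forecast that the transition state would be early does not hold: the saddle point is central.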